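`O=[N+]([O-])c1cc[nH:1][c:9](=[O:7])c1.[OH2:8]`

Two bonds have to be made, H1-O8 and O7-H8, and two have to be broken, H1-N1 and O8-H8, in the step `O=[N+]([O-])c1cc[nH:1][c:9](=[O:7])c1.[OH2:8]>>O=[N+]([O-])c1cc[n:1][c:9]([OH:7])c1.[OH2:8]`. The step drawn here, read from left to right, is a tautomerisation by a 1,3-proton shift over one relay molecule. The ring of `[O:7]=[c:9]1cc([N+](=O)[O-])cc[nH:1]1` has six atoms and carries a nitro group, and the partner is the water molecule `[OH2:8]`. On the left N1 bears H1, C9 bears O7 as a carbonyl oxygen, and O8 bears H8. On the right, in `O=[N+]([O-])c1cc[n:1][c:9]([OH:7])c1`, N1 bears no hydrogen and O7 bears the former H8 as a hydroxy group on C9. The water molecule `[OH2:8]` on that side holds O8 with the former H1 in the place of H8. So H1 moves from N1 to O8, and H8 moves from O8 to O7. C9-O7 drops to a single bond in the same step, and the drawing shows no change at the nitro group. O8 is bonded to H8 on one side and to H1 on the other, and these two hydrogens are the atoms to watch. Two hydrogens move, and the drawing leaves open how their bonds are timed.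

The energies need a convention before any number enters. The setting, unless another is named: electronic energy, B3LYP-D3(BJ)/ma-def2-SVP (with p functions on hydrogen), a conductor-like polarizable continuum model of water; a barrier is measured from the complex of the two partners; the geometries were optimised in that medium too. The charges are IAO charges and the bond orders are of Wiberg's kind, in the IAO basis. With H1 on N1 and H8 on O8 in view, the point at 25% of the stretch of the path in which the bonds change has an electronic energy at B3LYP-D3(BJ)/ma-def2-SVP (with p functions on hydrogen) in a conductor-like polarizable continuum model of water of 4.2 kcal/mol above the complex of the two partners, with 1.62 Å for H1-O8 (bond order 0.14), 1.57 Å for O7-H8 (0.17), 1.05 Å for H1-N1 (0.74), 1.00 Å for O8-H8 (0.71).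

Where does the transition state lie? The transition state is reached at 53% of the stretch of the path in which the bonds change. How high is it? The climb there comes out as a barrier of 15.5 kcal/mol at B3LYP-D3(BJ)/ma-def2-SVP (with p functions on hydrogen) in a conductor-like polarizable continuum model of water, in electronic energy, above the complex of the two partners. Beside it stands a barrier of 16.5 kcal/mol at ωB97M-V/def2-TZVP//B3LYP-D3(BJ)/ma-def2-SVP (with p functions on hydrogen) in a conductor-like polarizable continuum model of water, in electronic energy, above the complex of the two partners. How far have H1-O8, O7-H8, H1-N1 and O8-H8 come at that point? The four forming and breaking bonds have made 50% of their change in bond order at the transition state, on average: by that measure (under 40% early, over 60% late) it is central; where it lies on the way, in per cent of the stretch, is another measure. Which bonds stand ahead of O7-H8 at that point? At the transition state, O7-H8 is less advanced than H1-O8, and at the transition state, O7-H8 is less advanced than H1-N1. How does O8-H8 compare with the bonds at H1? At the transition state, O8-H8 is less advanced than H1-O8, and H1-N1 is further along than O8-H8 at the transition state.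

The path runs in one stage. Do the two bonds at H8, O7-H8 and O8-H8, change together or one after the other? Along the path O7-H8 and O8-H8 change together. O7-H8 has made half of its change by 56% of the stretch of the path in which the bonds change, and O8-H8 has made half of its change by 56% of that stretch. What of the two bonds at H1, H1-O8 and H1-N1? H1-O8 has made half of its change by 49% of that stretch, and H1-N1 has made half of its change by 49% of that stretch.

For H1 and H8 once more, the point at 97% of the stretch of the path in which the bonds change has an electronic energy at B3LYP-D3(BJ)/ma-def2-SVP (with p functions on hydrogen) in a conductor-like polarizable continuum model of water of 5.5 kcal/mol above the complex of the two partners, with 0.99 Å for H1-O8 (bond order 0.72), 1.00 Å for O7-H8 (0.70), 1.74 Å for H1-N1 (0.15), 1.63 Å for O8-H8 (0.16). The calculation puts the step at a reaction energy of 4.6 kcal/mol at B3LYP-D3(BJ)/ma-def2-SVP (with p functions on hydrogen) in a conductor-like polarizable continuum model of water, in electronic energy, between the minima at the two ends of the path.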